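On seeing `O=C(C[C@H]1OCCC[C@H]1[OH:9])OCc1ccccc1.CC(C)[C:4](=O)[n+:1]1ccc(N2CCCC2)cc1.CC(C)[C:7](=O)[O-:2]>>CC(C)[C:4](=O)[O:9][C@@H]1CCCO[C@@H]1CC(=O)OCc1ccccc1.CC(C)[C:7](=O)[OH:2].c1c[n:1]ccc1N1CCCC1`, the forecaster thought that the ring hydroxyl oxygen O9 would attack the activated carbonyl carbon C4, while the isobutyrate would act as a base and remove H9. The forecaster was shown the structures, the bonds that change, the method and what was asked, but no number. The change drawn is an acyl transfer from an acyl pyridinium ion to an alcohol, with a carboxylate taking the proton. In the reactants O9 carries H9 and C4 is bonded to N1; in the products O9 is bonded to C4, the former H9 sits on O2, and N1 has lost C4.

What has to be known to guess a barrier? The forecaster argued that in the gas phase the partners would lie as a tight ion pair. It reasoned that this stabilising pairing would have to be partly reorganised, which should raise the barrier. The forecaster judged the isobutyryl pyrrolidinopyridinium a very strong electrophile, even with the pyrrolidino group tempering it. It assumed that the carboxylate would remain close, so that charge separation should stay limited.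

And what should the transition state look like? The forecaster reasoned that an alkoxide would be far more basic than a carboxylate, so the proton should reach O2 only once O9 had bonded substantially to C4. The forecaster expected H9 to sit closer to O2 than to O9 in the transition state. It also expected a partial O9-C4 bond, since the strong electrophile should let O9 approach closely as it loses its proton.

Each of these claims needs a number. The origin of energies and geometries is a neural network potential named OrbMol v2. The potential imitates ωB97M-V/def2-TZVPD. Each electronic energy holds a correction from a small network taught on similar steps at the potential's target DFT level. The zero is the minimum at the start of the path, in gas-phase electronic energy; at the start of the path the molecules form one complex. How large is the barrier? The computation gives a barrier that comes to 6.9 kcal/mol. The blind forecast of 12.0 kcal/mol for the barrier lay 5.1 kcal/mol too high. And the step as a whole? It comes to a -11.5 kcal/mol reaction energy, between the path's two minima, with the products together as one complex. A single conformer and arrangement of the partners was followed, and a lower one is not ruled out.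

Now the bonds. The bond orders are of Wiberg's kind, from GFN2-xTB. How far has each one changed at the saddle point? Take the bond that breaks at the ring nitrogen. The computed structures give C4-N1 at 1.47 Å at the path's start and C4-N1 measuring 1.52 Å at the saddle. Alongside stands a bond order of 0.83 for C4-N1. The hydroxyl bond of the substrate comes next, and it breaks too. Here the computation shows O9-H9 measuring 1.00 Å at the start of the path, set beside O9-H9 measuring 1.22 Å in the transition state. With it goes a bond order of 0.36 for O9-H9. What of the isobutyrate itself? At O2 the bond to C7 shows a bond order of 1.32 for C7-O2.

Now O9-C4, the bond that forms. For comparison there is O9-C4 measuring 1.37 Å at the product end. The saddle point shows a bond order of 0.30 for O9-C4 in the transition structure, with an O9-C4 separation of 1.96 Å at the saddle point. The guess of 1.70 Å for O9-C4 ended up 0.26 Å too short.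

One new bond remains, H9-O2, the one that places the proton on the isobutyrate. As a yardstick there is H9-O2 measuring 0.98 Å at the path's product end. The saddle point has a bond order of 0.46 for H9-O2 at the saddle, with H9-O2 of length 1.19 Å at the transition state. The forecast of 1.10 Å for H9-O2 proved 0.09 Å too short. Electronic energies hold no zero-point energy, and a hydrogen moves in this step. The path ends with the pyridine off the carbon, and a shallow adduct in between cannot be ruled out at the reference level.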